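`C/[CH:5]=[CH:2]\[C@@H:9](N)[OH:6]`

Bonds to make and break, C5-O6 and C9-O6, as drawn: `C/[CH:5]=[CH:2]\[C@@H:9](N)[OH:6]>>C[C@@H:5]([OH:6])/[CH:2]=[CH:9]/N`. The steps classed with this one are steps that start from one molecule, taken from two public data sets and computed anew; they share one pattern of bonds with it: a carbon-oxygen bond forms, a carbon-oxygen bond breaks, a carbon-carbon single bond becomes a double bond and a carbon-carbon double bond becomes a single bond. Of a structure only the changing bonds, and which of them have an atom in common, decide on membership; 10 non-hydrogen atoms is the largest member's size.

The reactant is an open chain of four carbons. At one end a methyl group sits on C5, C5 is double-bonded to C2, and C2 is joined to C9 at the other end. C5 and C2 each carry one hydrogen, and across the C2-C5 double bond the methyl group and C9 stand cis. C9 carries an amino group, one hydrogen and the hydroxyl group whose oxygen is O6, and it is a stereocentre as drawn. C5 and C9 are bonded to each other nowhere; both are bonded to C2.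

The two carbon-oxygen bonds of the step share O6, and the two carbon-carbon bonds share C2. C9-O6 breaks and C5-O6 forms. C2-C5 drops to a single bond and C9-C2 rises to a double bond. At the saddle point C5, O6, C9 and C2 form a ring of four atoms.

New in the product are the hydroxyl group on C5, which now bears the methyl group and one hydrogen and is the stereocentre as drawn, and the double bond between C2 and C9, with C5 and the amino group trans across it.

One level throughout, B3LYP-D3(BJ)/def2-SVP, geometries and harmonic frequencies included; 298.15 K, an ideal gas at 1 atm; in this class one molecule passes through the saddle point; each barrier is taken from the minimum at the reactant end of the path. To the electronic barrier are added the changes in zero-point energy and thermal enthalpy and the entropy term, which is minus the temperature times the change in entropy. This step's barrier is 56.9 kcal/mol in electronic energy and 55.4 kcal/mol in free energy: a correction of -1.5 kcal/mol. 284 steps counted for the class: a median correction of -2.2 kcal/mol, four in five between -3.3 kcal/mol and -0.7 kcal/mol; this step's correction lies inside that range. On a further step of the class take 2.2 kcal/mol off the electronic barrier and keep a margin of 1.5 kcal/mol: that held in at least four of five counted steps. What the median correction gives here, 54.7 kcal/mol, misses the computed 55.4 kcal/mol by 0.7 kcal/mol: inside the margin.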